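In the step `C[C:5](C#N)=[N+:9]=[N-:4].C/[CH:6]=[N:8]/c1ccccc1>>C[C@@:5]1(C#N)[N:9]=[N:4][N:8](c2ccccc2)[C@@H:6]1C`, which of the two new bonds forms first? The step drawn here, read from left to right, is a 1,3-dipolar cycloaddition of a diazo compound to an imine. Partner A is `C[C:5](C#N)=[N+:9]=[N-:4]`, which bears N4, C5 and N9, and partner B is `C/[CH:6]=[N:8]/c1ccccc1`, which bears C6 and N8. C5 carries a methyl group and a cyano group and is bonded to N9, and N9 is bonded in turn to the terminal N4. C6 carries a methyl group and a hydrogen and is double-bonded to N8, which bears the phenyl ring. Two bonds form, C5-C6 and N4-N8, and they close a five-membered ring of C5, C6, N8, N4 and N9. C5-N9 and C6-N8 each drop to a single bond. Each new bond joins an atom of partner A to an atom of partner B. Partner B contributes its carbon-nitrogen double bond, and partner A contributes the chain of C5, N9 and N4. The phenyl ring stays on N8, and the methyl and cyano groups stay on C5.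

By bond order is meant the Wiberg bond order in the IAO basis, by charge the IAO charge, at B3LYP-D3(BJ)/def2-SVP. How long are the new bonds where the energy peaks, and how far has each one come? The optimised structure of the saddle point has C5-C6 at 2.04 Å and N4-N8 at 2.16 Å at the transition state. The finished ring has a C5-C6 distance of 1.56 Å at the product end of the path and an N4-N8 distance of 1.35 Å. The bond order of C5-C6 at the transition state, 0.47, is larger than that of N4-N8, 0.33. C5-C6 has covered 49% of the way to its product bond order at the transition state, and N4-N8 has covered 28% of the way to its product bond order. Along the path C5-C6 changes before N4-N8. As for the course of the step, the path runs in one stage, and the saddle point is early. Which partner gives up charge on the way to this point? Partner A has given up 0.09 e of charge at the transition state, and partner B has taken up 0.09 e of charge at the transition state.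

What does the climb cost? For its height, the level is ωB97M-V/def2-TZVP//B3LYP-D3(BJ)/def2-SVP in the gas phase, the energies are given in electronic energy and a barrier is counted from the separated molecules, unless something else is named. The calculation gives a barrier that comes to 19.4 kcal/mol in electronic energy above the separated molecules at ωB97M-V/def2-TZVP//B3LYP-D3(BJ)/def2-SVP in the gas phase. What does it cost to bend each partner into shape, and what does their contact return? The 27.1 kcal/mol of electronic energy to distort partner A, the 11.5 kcal/mol of electronic energy to distort partner B and the electronic interaction energy of -22.0 kcal/mol between them add up to the barrier of 16.6 kcal/mol in electronic energy above the separated molecules at B3LYP-D3(BJ)/def2-SVP in the gas phase. The closed ring ends the step with a reaction energy that comes to -27.2 kcal/mol in electronic energy between the separate, relaxed molecules of the two sides at ωB97M-V/def2-TZVP//B3LYP-D3(BJ)/def2-SVP in the gas phase.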